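`CO[C@H:6]1[C:8](=O)[CH:7]=[C:1]1[Si](C)(C)C>>CO/[CH:6]=[C:1](/[Si](C)(C)C)[CH:7]=[C:8]=O`

`CO[C@@H:6]1[C:8](=O)[CH:7]=[C:1]1c1ccc(Cl)cc1>>CO/[CH:6]=[C:1](/c1ccc(Cl)cc1)[CH:7]=[C:8]=O`

One class holds both reactions shown: taken from left to right as drawn, either one is an electrocyclic ring opening of a cyclobutenone to a vinylketene.

One group is exchanged between the two structures: a trimethylsilyl group stands on C1 in the trimethylsilyl member, and a 4-chlorophenyl group stands on C1 in the 4-chlorophenyl member. Each left-hand side is a four-membered carbon ring made up of C1, C6, C8 and C7. In that ring, C1 is joined to C7 by a double bond, C8 bears the carbonyl oxygen, and C6 bears a hydrogen and a methoxy group. Each right-hand side is an open chain with the atoms in the sequence C6, C1, C7, C8, and the oxygen on C8 forms one end of it. The same bonds change in both members. C8-C6 breaks, and the ring is gone. C1-C6 rises to a double bond, C8-C7 rises to a double bond, and C7-C1 drops to a single bond. C7, C8 and the oxygen form the ketene unit of the right-hand side. The exchanged group stands on C1 on both sides. C1 is itself an atom whose bonds change, as it belongs to both C1-C6 and C7-C1. It is next to C6, one end of the broken bond, and two bonds from C8, the other end.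

Right-hand side less left-hand side, taken between the reactant and the product, each at its lowest located minimum: that is either member's reaction energy; structures are not part of the comparison: reactants and products are those optimised at B3LYP-D3(BJ)/def2-SVP for both levels; reaction energies are ranked with their signs, the more negative being the lower, and not ranked at 1.0 kcal/mol or less apart; the reaction energies compared are electronic ones, for the gas phase.

The reaction energies at B3LYP-D3(BJ)/def2-SVP are -8.5 kcal/mol (the trimethylsilyl member) and -3.4 kcal/mol (the 4-chlorophenyl member), so that the trimethylsilyl member lies 5.1 kcal/mol lower.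

The trimethylsilyl member has a reaction energy of -5.6 kcal/mol at ωB97M-V/def2-TZVP, the 4-chlorophenyl member one of -1.1 kcal/mol; the two differ by 4.5 kcal/mol, with the trimethylsilyl member the lower.

The 4-chlorophenyl member's reaction energy less the trimethylsilyl member's equals the energy of an exchange on paper, in which the 4-chlorophenyl member's reaction runs forwards and the trimethylsilyl member's backwards.

The shifts from B3LYP-D3(BJ)/def2-SVP to ωB97M-V/def2-TZVP are +2.9 kcal/mol (the trimethylsilyl member) and +2.3 kcal/mol (the 4-chlorophenyl member); with its sign, the difference is +5.1 kcal/mol before and +4.5 kcal/mol after the change, 0.6 kcal/mol apart.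

Within the class (350 counted pairs from 307 reactions), by size, reaction energies shift by 2.2 kcal/mol in the median and differences change by 0.8 kcal/mol; eight in ten differences change by no more than 1.4 kcal/mol; a lower member is named at B3LYP-D3(BJ)/def2-SVP in 259 pairs; at ωB97M-V/def2-TZVP that member stays lower in 214, gives way in none, and the call is too close in 45; this pair was itself counted.

For one more pair from the class, the difference at B3LYP-D3(BJ)/def2-SVP serves as the estimate at ωB97M-V/def2-TZVP, to within 1.4 kcal/mol eight times out of ten; in 214 of the 259 ranked pairs the lower member stays the same; one reaction energy alone shifts by 2.2 kcal/mol in the median, at least double the 0.8 kcal/mol of a difference; the counts compare one setting with the other and give no verdict on either level.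

In this pair the difference changes by 0.6 kcal/mol, within the rule's 1.4 kcal/mol; and the trimethylsilyl member keeps the lower reaction energy from B3LYP-D3(BJ)/def2-SVP to ωB97M-V/def2-TZVP.

How often such an estimate holds was counted on some computed cases of the class; for further cases it may hold less often.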